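`C=[C:3]([O:7]C)[N:6](O)[NH2:5]`

Student: How far does the barrier of this methanol elimination move when the level of theory is changed?

Tutor: Look at the ring in which the bonds change. At the saddle point the reacting atoms form a ring of five: C3, O7, H5, N5 and N6. The starting molecule is `C=[C:3]([O:7]C)[N:6](O)[NH2:5]`. In it C3 carries the methoxy oxygen O7 and also the nitrogen N6, and N6 carries a hydroxyl group and the amino nitrogen N5, to which H5 is attached. Go round the ring and the step can be read directly from the drawing. O7-H5 forms. C3-O7 breaks. N5-H5 breaks. The oxygen leaves with its methyl group and the hydrogen it has picked up, as `CO`, and what remains is `[H]/[O+]=[N+:6](/[C-:3]=C)[NH-:5]`, drawn with formal charges on four atoms: positive on the hydroxyl oxygen and on N6, negative on C3 and on N5.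

The saddle point and the minima on both sides of it were optimised at B3LYP-D3(BJ)/def2-SVP in the gas phase. The two other levels were then applied as single points on those same structures. That leaves questions. What does each change of level do to the barrier? How high is the barrier at each of the three levels? And what does the step cost from one end of the path to the other?

A word on the convention before any energy appears: what follows is electronic energy at B3LYP-D3(BJ)/def2-SVP in the gas phase wherever nothing else is named, with each barrier counted from the minimum at the reactant end of the path.

Take the shifts before the barriers themselves, one level after the other. The calculation gives the following for the move away from the level of the geometry: in electronic energy in the gas phase, the change from B3LYP-D3(BJ)/def2-SVP to M06-2X/def2-TZVP//B3LYP-D3(BJ)/def2-SVP raises the barrier, counted from the minimum at the reactant end of the path, by 6.4 kcal/mol. For the remaining level, in electronic energy in the gas phase, the change from B3LYP-D3(BJ)/def2-SVP to ωB97M-V/def2-TZVP//B3LYP-D3(BJ)/def2-SVP raises the barrier, counted from the minimum at the reactant end of the path, by 5.1 kcal/mol.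

Now the heights in the same order. According to the calculation, with the saddle point and the minima on both sides kept as optimised at B3LYP-D3(BJ)/def2-SVP, the barrier in electronic energy above the minimum at the reactant end of the path in the gas phase comes to 59.0 kcal/mol at B3LYP-D3(BJ)/def2-SVP, 65.4 kcal/mol at M06-2X/def2-TZVP and 64.1 kcal/mol at ωB97M-V/def2-TZVP.

The reaction energies come next, again in that order. The calculation gives a reaction energy in electronic energy between the minima at the two ends of the path at B3LYP-D3(BJ)/def2-SVP in the gas phase that comes to 44.9 kcal/mol. Next comes a reaction energy in electronic energy between the minima at the two ends of the path at M06-2X/def2-TZVP//B3LYP-D3(BJ)/def2-SVP in the gas phase that comes to 50.3 kcal/mol. The third single point yields a reaction energy in electronic energy between the minima at the two ends of the path at ωB97M-V/def2-TZVP//B3LYP-D3(BJ)/def2-SVP in the gas phase that comes to 51.0 kcal/mol.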